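Let us start with what is drawn on the board, `C=[C:5]([O:2][C:1](N)=[O:8])[CH3:7]`. C5 is an alkene carbon that carries three things: a terminal methylene group, the methyl carbon C7 with its hydrogen H7, and the oxygen O2. O2 is joined to C1, the carbamate carbon, which also bears an amino group and the carbonyl oxygen O8. On the product side we have `N[C:1]([OH:8])=[O:2]` and `C=[C:5]=[CH2:7]`.

Which bonds have to change? O8-H7 forms. H7-C7 breaks, and O2-C5 breaks. C7-C5 rises to a double bond, C1-O2 rises to a double bond, and C1-O8 drops to a single bond. At the transition state the reacting atoms O8, C1, O2, C5, C7 and H7 form a ring of six atoms.

Before we look at any number, we retell what a forecaster made of these structures alone. The forecaster pictured a cyclic elimination through a single saddle point, so it expected one stage with no intermediate. For the barrier, the forecaster reasoned that the carbamate oxygen should accept the proton readily and that the carbamate fragment should leave decently. Against that, the forecaster argued that the methyl hydrogen is unactivated (a mistake, since it is allylic) and that the cumulated product would sit high in energy, so the barrier should exceed that of a simple alkyl ester elimination. On the sequence, the forecaster thought that cleaving the bond to oxygen early would put cationic character on an alkene carbon, which it expected to be poorly tolerated. The forecaster reasoned that the hydrogen transfer would instead spread allyl-like character over the growing allene, so the hydrogen should move ahead of the leaving group. From the high product side and the tardy leaving bond, the forecaster inferred that the saddle point should lie past the midpoint.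

Now we walk the path. Two conventions for the board: energies are given in electronic energy at B3LYP-D3(BJ)/def2-SVP in the gas phase, unless something else is named, and a barrier is counted from the minimum at the reactant end of the path; and the bond orders are of Wiberg's kind, in the IAO basis.

We begin near the reactant end and look at how close H7 stands to O8 while still bound to C7: 1% into the stretch of the path in which the bonds change, the electronic energy at B3LYP-D3(BJ)/def2-SVP in the gas phase stands at 11.4 kcal/mol above the minimum at the reactant end of the path; O8-H7 is 1.89 Å long (bond order 0.03), H7-C7 is 1.10 Å long (0.88), O2-C5 is 1.47 Å long (0.89).

What do the two bonds to H7 do relative to one another from here on? In the calculation, along the path H7-C7 and O8-H7 change together. Turning to the sequence with the leaving group: the blind forecast that H7-C7 would change before O2-C5 along the path holds: along the path H7-C7 changes before O2-C5.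

How high is the top? The path reaches a barrier of 67.4 kcal/mol in electronic energy above the minimum at the reactant end of the path at B3LYP-D3(BJ)/def2-SVP in the gas phase. A single point on the same geometry yields a barrier of 68.1 kcal/mol in electronic energy above the minimum at the reactant end of the path at ωB97M-V/def2-TZVP//B3LYP-D3(BJ)/def2-SVP in the gas phase. The blind forecast of 50.0 kcal/mol for the barrier in electronic energy above the minimum at the reactant end of the path at B3LYP-D3(BJ)/def2-SVP in the gas phase lies 17.4 kcal/mol under the calculated value.

Where on the path does that top sit? The blind forecast that the transition state would be late holds: judged by how far the bond changes have come, the transition state is late.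

Next we go past the top and look at what remains of O2-C5 and where H7 now sits: 73% into the stretch of the path in which the bonds change, the electronic energy at B3LYP-D3(BJ)/def2-SVP in the gas phase stands at 64.0 kcal/mol above the minimum at the reactant end of the path; O8-H7 is 0.99 Å long (bond order 0.74), H7-C7 is 1.95 Å long (0.07), O2-C5 is 1.86 Å long (0.32).

As for the form of the whole profile, the blind forecast that the path would run in one stage holds: the path runs in one stage.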